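The forecaster had the two drawn molecules, the list of bonds that change, the level and the medium, and nothing else. No geometry, no energy and no orbital was on the table. What anyone can read off the drawings is this: partner A is `[CH2:2]=[N+:6](C)[N-:1]C(C)=O`, which bears N1, C2 and N6, and partner B is `[CH2:5]=[CH:9]C`, which bears C5 and C9. In partner A the nitrogen N1 carries a formal negative charge and an acetyl group, its neighbour N6 carries a formal positive charge and a methyl group, and C2 is a methylene end drawn with a double bond to N6. In partner B the carbon C9 bears the methyl group and C5 is the unsubstituted end. C2-C5 forms and N1-C9 forms, so a ring closes. The product `CC(=O)N1[C@H](C)CCN1C` is a saturated ring of five atoms, two of them nitrogen. The approach treated is the exo one.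

From these drawings the forecaster reasoned that the acetyl group would spread the negative charge of N1 into the carbonyl group. It reasoned that the carbon terminus would be the more reactive and electrophilic end of partner A. The forecaster expected that end to reach for the open end of the alkene. Positive character was expected to build at the methyl-bearing carbon, where the methyl group should steady it. The nitrogen terminus was mistakenly thought to be the poorer nucleophile, though in an azomethine imine such as partner A it is the nucleophilic end, and the forecaster thought that the methyl group would also stand in the way of its approach. The carbon-carbon contact should therefore be the tighter one at the saddle point, and the nitrogen-carbon contact should be the wider one.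

On the position of the saddle point, the forecaster argued that the reaction would release a good deal of energy, since two pi bonds would be traded for two sigma bonds. It reasoned that the transition state should therefore come early. For the barrier the forecaster pictured a moderate electronic climb for a plain alkene meeting a stabilised partner. To that it expected to add the cost in entropy of bringing two free molecules into one.

Now to the optimised structure. At the saddle point the carbon-carbon contact appears as C2-C5 at 2.20 Å at the transition state, against C2-C5 at 1.54 Å at the product end of the path. The blind forecast of 2.15 Å for C2-C5 at the transition state was 0.05 Å too short, which counts as a hit. The other contact is found as N1-C9 at 2.36 Å, and the finished ring has N1-C9 at 1.48 Å at the product end of the path. For this second distance, the blind forecast of 2.45 Å for N1-C9 at the transition state was 0.09 Å too long, which counts as a hit. The motion that carries the system over the top has a single imaginary frequency of 322i cm-1, and the path runs in one stage.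

The next question is how far the bonding has come at that point. A word on terms: by bond order is meant the Wiberg bond order in the IAO basis, by charge the IAO charge, at B3LYP-D3(BJ)/def2-SVP. For the two new bonds, the bond order of C2-C5 at the transition state, 0.36, is larger than that of N1-C9, 0.24. The other two changing bonds show a C2-N6 bond order of 1.41 at the transition state and a C5-C9 bond order of 1.58. Counted as progress, on average the two forming bonds stand at 31% of their change in bond order. On where the saddle point lies, the blind forecast that the transition state would be early holds: this is an early transition state.

What remains is the energy. The convention is as follows: what follows is free energy (low modes after Grimme, 1 atm) at ωB97M-V/def2-TZVP on geometries from B3LYP-D3(BJ)/def2-SVP in the gas phase wherever nothing else is named, with each barrier counted from the separated molecules. A split of the electronic climb into its parts is available. Bending the two molecules into shape takes 14.1 kcal/mol of electronic energy to distort partner A into its transition-state shape at B3LYP-D3(BJ)/def2-SVP in the gas phase and 6.0 kcal/mol of electronic energy to distort partner B into its transition-state shape at B3LYP-D3(BJ)/def2-SVP in the gas phase. Set against this cost is an electronic interaction energy of -14.3 kcal/mol between the two distorted partners at the transition state at B3LYP-D3(BJ)/def2-SVP in the gas phase. The ring closure itself has a reaction energy in free energy (low modes after Grimme, 1 atm) between the separate, relaxed molecules of the two sides at ωB97M-V/def2-TZVP//B3LYP-D3(BJ)/def2-SVP in the gas phase that comes to -32.2 kcal/mol. The height of the pass depends on the method chosen, and a cheap one gives a 20.0 kcal/mol barrier in free energy (low modes after Grimme, 1 atm) above the separated molecules at B3LYP-D3(BJ)/def2-SVP in the gas phase. The reference method arrives at a 25.4 kcal/mol barrier in free energy (low modes after Grimme, 1 atm) above the separated molecules at ωB97M-V/def2-TZVP//B3LYP-D3(BJ)/def2-SVP in the gas phase. The blind forecast of 28.0 kcal/mol for the barrier in free energy (low modes after Grimme, 1 atm) above the separated molecules at ωB97M-V/def2-TZVP//B3LYP-D3(BJ)/def2-SVP in the gas phase was 2.6 kcal/mol too high.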